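`[CH:6]#[N+:9][CH2-:2].C1CC1[N:8]=[CH2:3]`

Two bonds have to be made, C6-C3 and C2-N8, and none has to be broken, in `[CH:6]#[N+:9][CH2-:2].C1CC1[N:8]=[CH2:3]>>C1CC1[N:8]1[CH2:2][N:9]=[CH:6][CH2:3]1`.

As drawn, from left to right, this step is a 1,3-dipolar cycloaddition of a nitrile ylide to an imine.

What are the two molecules on the left? The nitrile ylide `[CH:6]#[N+:9][CH2-:2]` is a chain of three heavy atoms: C6, bearing one hydrogen, is triply bonded to N9, which carries the formal positive charge, and N9 is singly bonded to C2, a methylene carbon with the formal negative charge. The imine `[CH2:3]=[N:8]C1CC1` has a methylene carbon, C3, doubly bonded to N8, and N8 bears a cyclopropyl group.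

What stands on the right? The product `[CH:6]1=[N:9][CH2:2][N:8](C2CC2)[CH2:3]1` is an uncharged five-membered ring holding two nitrogen atoms. Its ring runs C6, N9, C2, N8, C3 and back to C6.

Which drawn bonds change their order? C3-N8 drops to a single bond, and the triple bond at C6 is a double bond to N9 in the product.

A reaction energy is the difference between the separate, relaxed molecules of the two sides; one set of geometries, optimised at B3LYP-D3(BJ)/def2-SVP, serves both levels; the comparison is of electronic energies in the gas phase.

At B3LYP-D3(BJ)/def2-SVP this step's reaction energy is -61.7 kcal/mol; at ωB97M-V/def2-TZVP it is -67.4 kcal/mol: the reaction energy shifts by -5.7 kcal/mol.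

In this class, with 45 steps counted, the shift has a median of -4.8 kcal/mol, eight of ten from -5.6 kcal/mol to -3.9 kcal/mol; among those counted, this step lies under that span.

On a further step of the class, the class's rule gives its reaction energy at ωB97M-V/def2-TZVP as the one at B3LYP-D3(BJ)/def2-SVP less 4.8 kcal/mol, usually to within 0.9 kcal/mol, as far as that span reaches from the median; the margin is on the shift between the two levels alone, not on how accurate either level is.

For this step the rule yields -61.7 kcal/mol less 4.8 kcal/mol, that is -66.5 kcal/mol; the calculation at ωB97M-V/def2-TZVP has -67.4 kcal/mol; 0.9 kcal/mol apart, inside the margin; since the margin is the span's longer side, a step beyond the end nearer the median can still lie inside it.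

How often such an estimate holds was counted on some computed cases of the class; for further cases it may hold less often.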